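Take the reaction as drawn, and start with what sits on the reacting atoms: `[CH:2]#[N+:6][NH-:5].Fc1ccc([C:1]#[CH:8])cc1>>Fc1ccc(-[c:1]2[cH:2][n:6][nH:5][cH:8]2)cc1`. The step drawn here, read from left to right, is a 1,3-dipolar cycloaddition of a nitrile imine to an alkyne. What does the left-hand molecule carry? This nitrile imine is a bare chain of three atoms, C2, N6 and N5, with nothing on it but hydrogen: C2 bears one hydrogen, N5 bears one hydrogen, and N6, the middle atom, bears none. You can also read the formal charges straight off the drawing, a positive one on N6 and a negative one on N5. C2 is joined to N6 by a triple bond. And the partner? The alkyne has two different ends. C8 is the terminal carbon and bears one hydrogen. C1 bears a phenyl ring, and that ring carries a fluorine para to C1. Neither the fluorine nor the ring that holds it takes part in any bond change here. Which bonds change, then? Two bonds form, and you can name both from the labels. C2-C1 forms between the carbon end of the chain and the alkyne carbon that bears the phenyl ring. N5-C8 forms between the nitrogen end of the chain and the terminal carbon. The triple bonds C2-N6 and C1-C8 both become ring bonds. What is new on the right? The two new bonds close one ring of five atoms, three carbons and two nitrogens: C1 now bears the fluorophenyl group, C2, C8 and N5 each bear a hydrogen, N6 bears none, and the drawn charges are gone. Gas phase, electronic energies, barriers from the separated molecules; the geometries come from B3LYP-D3(BJ)/def2-SVP. Between B3LYP/def2-SVP and B3LYP-D3(BJ)/def2-SVP this step's barrier moves by -5.2 kcal/mol: from 12.6 kcal/mol to 7.4 kcal/mol. For that change the class's median is -5.8 kcal/mol over 103 steps computed alike; eight of ten lie between -7.5 kcal/mol and -4.8 kcal/mol; this step lies inside that span. What to allow for on a next step of this class computed alike: 1.7 kcal/mol around the barrier at B3LYP/def2-SVP with the class's median added, as in eight of ten or more of these steps. Held against this step: the sum, 6.8 kcal/mol, lies 0.6 kcal/mol from the barrier at B3LYP-D3(BJ)/def2-SVP, 7.4 kcal/mol: inside the allowance.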